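`CO[C@@H:9]1[C:5](=O)[CH:2]=[C:6]1O[Si](C)(C)C>>CO/[CH:9]=[C:6](/O[Si](C)(C)C)[CH:2]=[C:5]=O`

`CCC(=O)[C:6]1=[CH:2][C:5](=O)[C@@H:9]1OC>>CCC(=O)/[C:6]([CH:2]=[C:5]=O)=[CH:9]/OC`

As drawn, from left to right, either reaction is an electrocyclic ring opening of a cyclobutenone to a vinylketene.

What stays the same in the trimethylsiloxy member and the propanoyl member is the ring: four carbons, one ketone, one ring double bond, and a methoxy group on a ring carbon beside the ketone. Reading the labels, C5 is the ketone carbon, C9 carries the methoxy group and one hydrogen, C2 carries one hydrogen, and C6 carries the group that differs. The ring runs C5, C2, C6, C9 and back to C5. In both members the one bond that breaks is C5-C9, the single bond between the ketone carbon and the methoxy-bearing carbon, and no new bond forms between atoms that were apart. C2-C6 drops to a single bond, while C5-C2 and C6-C9 each rise to a double bond. In the trimethylsiloxy member C6 carries an oxygen bonded to a silicon with three methyl groups. In the propanoyl member C6 carries the carbonyl carbon of a three-carbon acyl chain. That group is the one change. C6 stands outside the breaking bond, directly bonded to C9, one end of it, and its own two ring bonds change order. Each product is an open chain: the ketene runs C2, C5, oxygen, and the methoxy group stands on C9 of the C6-C9 double bond.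

Which barrier is the lower is said only for gaps over 1.0 kcal/mol; the kind of energy and the level stay the same throughout: electronic energy, at B3LYP-D3(BJ)/def2-SVP; for either member a barrier is the height above the reactant at its lowest located minimum; the energies in both media rest on the geometries optimised in the gas phase.

For the trimethylsiloxy member the barrier in the gas phase is 35.2 kcal/mol, for the propanoyl member it is 32.8 kcal/mol; the gap is 2.4 kcal/mol, and the lower barrier is the propanoyl member's.

The trimethylsiloxy member comes to a barrier of 35.3 kcal/mol in a conductor-like polarizable continuum model of toluene, the propanoyl member to one of 33.0 kcal/mol; between the two lies a gap of 2.3 kcal/mol, the propanoyl member being the lower.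

With the change of medium the trimethylsiloxy member's barrier moves by +0.1 kcal/mol and the propanoyl member's by +0.2 kcal/mol; the propanoyl member's barrier less the trimethylsiloxy member's makes a gap of -2.4 kcal/mol before the change and of -2.3 kcal/mol after, a move of 0.1 kcal/mol.

Over 350 counted pairs, made of 307 reactions of this class, the same change of medium moves a barrier by 0.8 kcal/mol in the median and a pair's gap by 0.2 kcal/mol, sizes without sign; eight of ten gaps move by 0.4 kcal/mol or less; the order that is called in the gas phase, in 237 pairs, stands in the conductor-like model of toluene in 224, is turned round in none and is too close to call in 13; this pair is among those counted.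

Turning to a further pair of the class, the gap in the conductor-like model of toluene is estimated as the gap in the gas phase, plus or minus 0.4 kcal/mol in eight cases of ten; the barriers themselves move at least twice as far: 0.8 kcal/mol in the median against 0.2 kcal/mol; how true the continuum model is lies outside these numbers.

For this pair the gap's move is 0.1 kcal/mol: within the 0.4 kcal/mol of eight in ten; and the order stands: the lower barrier is the propanoyl member's in the gas phase and in the conductor-like model of toluene.

How often such an estimate holds was counted on some computed cases of the class; for further cases it may hold less often.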